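The bonds to be made and broken carry their atom labels in the reaction as drawn: `O=C(C(F)(F)F)[C:3]#[N+:1][S-:5].c1coc([CH:4]=[O:7])n1>>O=C(C(F)(F)F)[C:3]1=[N:1][S:5][C@@H:4](c2ncco2)[O:7]1`. The step drawn here, read from left to right, is a 1,3-dipolar cycloaddition of a nitrile sulfide to a carbonyl group.

Two bonds have to be made, C3-O7 and S5-C4, and of the bonds drawn on the left, none is lost outright. The left side holds two separate molecules. The nitrile sulfide `O=C(C(F)(F)F)[C:3]#[N+:1][S-:5]` is an open chain of three reacting atoms, C3, N1 and S5, with C3-N1 drawn as a triple bond, a formal plus charge on N1 and a formal minus charge on S5. C3 bears the trifluoroacetyl group, whose carbonyl group takes no part in the bond changes as drawn. The carbonyl group that reacts is the aldehyde of `c1coc([CH:4]=[O:7])n1`, an oxazole ring with the formyl group on the ring carbon between its oxygen and its nitrogen; C4 is the aldehyde carbon and O7 its oxygen. The right side holds one neutral molecule, `O=C(C(F)(F)F)[C:3]1=[N:1][S:5][C@@H:4](c2ncco2)[O:7]1`. The new bond C3-O7 joins the carbon end of the chain to the aldehyde oxygen, and the new bond S5-C4 joins the sulfur end to the aldehyde carbon. The atoms C3, N1, S5, C4 and O7 make up a five-membered ring. O7-C4 drops to a single bond, and C3-N1 is drawn as a double bond. C4 is a stereocentre, drawn in one configuration.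

A reaction energy here is the product side's energy less the reactant side's, taken between the separate, relaxed molecules of the two sides; everything here is at B3LYP-D3(BJ)/def2-SVP in the gas phase, the geometries and harmonic frequencies too; in this class two molecules become one. This step has an electronic reaction energy of -32.3 kcal/mol; with zero-point energy it stands at -29.2 kcal/mol: a correction of +3.1 kcal/mol. Zero-point energy is what vibrations hold even at absolute zero; where two molecules join, part of their translation and rotation turns into new vibrations, which add to the product side's zero-point energy. Whatever the class, over 22,029 computed steps in which two molecules become one, the largest with 28 non-hydrogen atoms, +4.5 kcal/mol is the median correction, and from +3.4 kcal/mol to +5.6 kcal/mol lie four in five; for a step whose class is not counted, that gives: electronic reaction energy plus 4.5 kcal/mol, margin 1.1 kcal/mol. That margin comes from the classes counted, most of them cycloadditions, and holds less often outside them. +3.7 kcal/mol is the median correction of 63 counted steps of this one class; four in five of them lie from +3.1 kcal/mol to +4.6 kcal/mol; this step's own correction lies at the lower end of that range. On a further step of the class the estimate of the reaction energy with zero-point energy is its electronic reaction energy plus 3.7 kcal/mol, give or take 0.9 kcal/mol (how far that range reaches from its median); both margins are on the correction between the two kinds of energy, neither on the level's own error. Here the rule by the count of molecules yields -27.8 kcal/mol and the calculation -29.2 kcal/mol: a gap of 1.4 kcal/mol, outside that rule's margin of 1.1 kcal/mol. The class's rule on this step: -32.3 kcal/mol plus 3.7 kcal/mol gives -28.6 kcal/mol, 0.6 kcal/mol from the computed -29.2 kcal/mol, inside the class's margin of 0.9 kcal/mol; here the class's rule comes nearer. B3LYP-D3(BJ)/def2-SVP puts this step's electronic reaction energy too high: on the same geometries ωB97M-V/def2-TZVP gives -43.5 kcal/mol.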